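In `C[C:3](C)=[N+:7]=[N-:6].C[C:8]([N+](=O)[O-])=[CH2:1]>>C[C:3]1(C)[N:7]=[N:6][CH2:1][C@@:8]1(C)[N+](=O)[O-]`, which of the bonds C3-C8, N6-C1, C3-N7 and C8-C1 have to be made, and which have to be broken?

As drawn, from left to right, this step is a 1,3-dipolar cycloaddition of a diazo compound to an alkene.

Two bonds form, C3-C8 and N6-C1, and each joins an atom of the diazo compound to an atom of the alkene. No bond breaks as drawn: C3-N7 drops to a single bond, and C8-C1 drops to a single bond.

The diazo compound `C[C:3](C)=[N+:7]=[N-:6]` has a chain of three reacting atoms, C3, N7 and N6, linked by double bonds. C3 bears two methyl groups and no hydrogen. N7, in the middle of the chain, has a formal positive charge, and N6, at its end, has a formal negative charge.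

The alkene `[CH2:1]=[C:8](C)[N+](=O)[O-]` has two reacting atoms. C1 is a methylene end with two hydrogens. C8 bears a methyl group and a nitro group, and it has no hydrogen. None of the bonds inside the methyl groups or the nitro group changes in this reaction.

The pairing of the ends is fixed by the drawing: the carbon with two methyl groups is joined to the carbon with the methyl and nitro groups, and the terminal nitrogen is joined to the methylene end. At the saddle point the reacting atoms C3, N7, N6, C1 and C8 form a ring of five atoms.

New in the product `C[C:3]1(C)[N:7]=[N:6][CH2:1][C@@:8]1(C)[N+](=O)[O-]` is a five-membered ring of three carbons and two nitrogens. C3 and C8 are neighbours in that ring and each bears its original substituents, C1 is a ring methylene bonded to N6, and N7 and N6 carry no formal charge. C8 is drawn with a defined configuration.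

Both barriers count from the separated molecules, at B3LYP-D3(BJ)/def2-SVP, with geometries and harmonic frequencies of that level, as ideal gases at 298.15 K and 1 atm each; in this class two molecules meet at the saddle point.

A Gibbs free energy of activation adds to the electronic barrier the changes in zero-point energy, thermal enthalpy and, times minus the temperature, entropy.

2.5 kcal/mol in electronic energy, 18.2 kcal/mol in free energy: a correction of +15.7 kcal/mol.

By itself the entropy term is +14.8 kcal/mol: two molecules that moved freely are one unit at the saddle point, and that motion is now vibration.

641 reactions counted for the class: a median correction of +14.4 kcal/mol, four in five between +13.4 kcal/mol and +15.5 kcal/mol; here it lies over that range.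

For a further reaction of the class: its electronic barrier plus 14.4 kcal/mol, margin 1.1 kcal/mol: enough in at least four of five counted reactions.

Here: 16.9 kcal/mol by the sum, 18.2 kcal/mol by the calculation: 1.3 kcal/mol apart, outside the margin.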